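What can be trusted before any number arrives? The drawing. In `C1CC1[C:7]#[N+:9][O-:5].C[C:6]#[CH:1]>>C[c:6]1[o:5][n:9][c:7](C2CC2)[cH:1]1` the nitrile oxide `[O-:5][N+:9]#[C:7]C1CC1` carries its cyclopropyl group on C7, with N9 next to C7 and O5 at the far end of the dipole. Its partner, propyne `[CH:1]#[C:6]C`, has a hydrogen on C1 and a methyl group on C6. All four members share this partner and these new bonds: C7-C1 forms, O5-C6 forms, and the reacting atoms make a ring of five atoms at the transition state. The product `C[c:6]1[cH:1][c:7](C2CC2)[n:9][o:5]1` has the methyl group on C6 and the cyclopropyl group on C7.

What differs? The group on C7, and that group stands directly on a reacting atom in every member. The cyclopropyl, 4-fluorophenyl and ethyl members join C7 to carbon, and the trimethylsilyl member `C[Si](C)(C)[C:7]#[N+:9][O-:5]` joins it to silicon. Among the three joined through carbon, the cyclopropyl and 4-fluorophenyl members bear a ring on C7, and the ethyl member `CC[C:7]#[N+:9][O-:5]` bears an open chain. In `[O-:5][N+:9]#[C:7]c1ccc(F)cc1` the fluorine stands para to C7.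

What would such a group be expected to do? The forecaster reasoned that it would act through the frontier orbitals of the dipole and through the cost of bending the linear carbon-nitrogen-oxygen unit. The forecaster argued that the 4-fluorophenyl group would conjugate with the dipole and lose part of that delocalization on bending, and it expected the highest barrier there. The cyclopropyl group was thought to give a muted version of the aryl effect, and it was expected to come below the aryl case and above the ethyl case. The ethyl group should have no conjugation to lose, and its barrier should be low. The forecaster reasoned that the silicon-carbon bonds would lower the unoccupied orbital of the dipole and enrich the occupied one. The forecaster expected that the trimethylsilyl member would have the lowest barrier.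

A barrier means little until its terms are fixed: the level is ωB97M-V/def2-TZVP//B3LYP-D3(BJ)/def2-SVP in the gas phase, the energies are given in electronic energy and a barrier is counted from the separated molecules, unless something else is named. On the four barriers, the blind forecast that the barriers would rise in the order the trimethylsilyl member, the ethyl member, the cyclopropyl member and the 4-fluorophenyl member does not hold: in rising order of the barrier in electronic energy above the separated molecules at ωB97M-V/def2-TZVP//B3LYP-D3(BJ)/def2-SVP in the gas phase: the cyclopropyl member, 14.0 kcal/mol, and the 4-fluorophenyl member, 14.8 kcal/mol, and the ethyl member, 14.8 kcal/mol, about the same; the trimethylsilyl member, 20.3 kcal/mol. That leaves a range of 6.3 kcal/mol between the lowest and the highest value of the barrier in electronic energy above the separated molecules at ωB97M-V/def2-TZVP//B3LYP-D3(BJ)/def2-SVP in the gas phase in the series.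

A sceptic now asks which other quantity moves across these four members, taking one at a time. Does the reaction energy move? In rising order of the reaction energy in electronic energy between the separate, relaxed molecules of the two sides at ωB97M-V/def2-TZVP//B3LYP-D3(BJ)/def2-SVP in the gas phase: the 4-fluorophenyl member, -85.7 kcal/mol, and the cyclopropyl member, -85.4 kcal/mol, and the ethyl member, -84.7 kcal/mol, about the same; the trimethylsilyl member, -69.8 kcal/mol.

What about the geometry of the saddle point, at the oxygen end of the new ring? In rising order of the length of O5-C6 at the transition state: the trimethylsilyl member, 2.33 Å; the 4-fluorophenyl member, 2.40 Å, and the cyclopropyl member, 2.41 Å, and the ethyl member, 2.43 Å, about the same.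

Bond orders and charges need a definition before they can answer anything: by bond order is meant the Wiberg bond order in the IAO basis, by charge the IAO charge, at B3LYP-D3(BJ)/def2-SVP. How far have the two new bonds come at the saddle point? The transition state is early in all four members. On average the two forming bonds stand at 18% of their change in bond order at the transition state of the cyclopropyl member, and on average the two forming bonds stand at 18% of their change in bond order at the transition state of the ethyl member. On average the two forming bonds stand at 19% of their change in bond order at the transition state of the 4-fluorophenyl member, and on average the two forming bonds stand at 22% of their change in bond order at the transition state of the trimethylsilyl member.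

How evenly do C7-C1 and O5-C6 change? The calculation gives a synchronicity of 0.82 at the transition state of the cyclopropyl member and a synchronicity of 0.81 at the transition state of the ethyl member. The other two members show a synchronicity of 0.82 at the transition state of the 4-fluorophenyl member and a synchronicity of 0.82 at the transition state of the trimethylsilyl member.

One question remains: where does the charge sit? Start with the atom that bears the varied group. In rising order of the charge on C7 at the transition state: the trimethylsilyl member, -0.25 e; the 4-fluorophenyl member, 0.03 e, and the cyclopropyl member, 0.03 e, and the ethyl member, 0.04 e, about the same. Then the propyne carbons, which have to be checked as well: the silicon case carries a charge of -0.26 e on C1 at the transition state of the trimethylsilyl member and a charge of 0.03 e on C6. The ethyl case carries a charge of -0.27 e on C1 at the transition state of the ethyl member and a charge of 0.02 e on C6.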